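Which bonds change in `CC[C:3]#[N+:6][N-:1]C.C[C:4]#[CH:5]>>CC[c:3]1[n:6][n:1](C)[c:4](C)[cH:5]1`, and what barrier does the calculation give for this step? The bonds to be made are C3-C5 and N1-C4; the triple bonds C3-N6 and C5-C4 are drawn as ring bonds in the product, and the drawing breaks none. As drawn, from left to right, this step is a 1,3-dipolar cycloaddition of a nitrile imine to an alkyne. The nitrile imine `CC[C:3]#[N+:6][N-:1]C` carries an ethyl group on C3, which is triply bonded to N6; N6 bears the formal positive charge and is joined to N1, which bears the formal negative charge and a methyl group. The alkyne `[CH:5]#[C:4]C`, propyne, has a methyl group on C4 and a hydrogen on the terminal C5. The product `CC[c:3]1[cH:5][c:4](C)[n:1](C)[n:6]1` is a pyrazole: a new five-membered ring of C3, N6, N1, C4 and C5, with the ethyl group on C3, the hydrogen on C5, and methyl groups on N1 and C4. Counted from the separated molecules: electronic energies, gas phase, geometries from B3LYP-D3(BJ)/def2-SVP throughout. From B3LYP-D3(BJ)/def2-SVP to B3LYP-D3(BJ)/def2-TZVP this step's barrier goes from 4.9 kcal/mol to 7.3 kcal/mol: by +2.4 kcal/mol. The 112 steps of its class computed alike show +2.5 kcal/mol in the median for that change, eight of ten between +2.0 kcal/mol and +3.6 kcal/mol: this step lies inside that span. With the median of the class added, the barrier at B3LYP-D3(BJ)/def2-SVP met the one at B3LYP-D3(BJ)/def2-TZVP within 1.1 kcal/mol in eight of ten or more of the counted steps; the same sum and allowance serve for a next step computed alike. Left as it stands, this step's 4.9 kcal/mol at B3LYP-D3(BJ)/def2-SVP lies 2.4 kcal/mol from its barrier at B3LYP-D3(BJ)/def2-TZVP; with the median added the sum reads 7.4 kcal/mol and misses by 0.1 kcal/mol: within the allowance. The 112 steps counted include this step.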